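Look at the groups in `C/[C:6]([CH3:9])=[CH:2]/[CH:3]=[N:4]/c1ccc(Cl)cc1>>C[C:6](=[CH2:9])/[CH:2]=[CH:3]\[NH:4]c1ccc(Cl)cc1`: on the left, C6 carries two methyl groups, one of them C9 with H9 on it, C2 and C3 each carry a single hydrogen, and N4 carries a benzene ring with chlorine para to it. As drawn, from left to right, this step is a [1,5] sigmatropic shift of hydrogen from a methyl group, cis to the imine carbon and facing the lone pair of nitrogen, to the nitrogen of a 1-azadiene, giving a dienamine. The left-hand molecule is an imine with C3 as its imine carbon, and its chain runs on through C2 to C6. The right-hand molecule is the dienamine, an open chain with nitrogen at one end and the methylene carbon C9 at the other. One bond is new, H9-N4, and one is gone, H9-C9: H9 passes from C9 to N4. C9-C6 rises to a double bond, C6-C2 drops to a single bond, C2-C3 rises to a double bond and C3-N4 drops to a single bond. On the right, N4 carries three groups: the former H9, C3 and the ring. C9 has two hydrogens there, and C6 is joined to C9, C2 and the remaining methyl group. As drawn, C6 and N4 stand cis across C2-C3 in the dienamine. Electronic energies in the gas phase are used throughout; each reaction energy is taken between the reactant and the product, each at its lowest located minimum; the geometries come from B3LYP-D3(BJ)/def2-SVP and stay the same at both levels. From M06-2X/def2-TZVP to ωB97M-V/def2-TZVP this step's reaction energy goes from 1.5 kcal/mol to 2.6 kcal/mol: a shift of +1.1 kcal/mol. In this class, with 71 steps counted, shifts run from +0.7 kcal/mol to +1.4 kcal/mol in eight cases of ten, with a median of +1.1 kcal/mol; this step, one of those counted, lies inside that span. As to a further step of the class, the estimate of the reaction energy at ωB97M-V/def2-TZVP is the value at M06-2X/def2-TZVP plus 1.1 kcal/mol; 0.4 kcal/mol is the margin, as far as that span reaches from the median; the margin is on the shift between the two levels alone, not on how accurate either level is. On this step 1.5 kcal/mol plus 1.1 kcal/mol gives 2.6 kcal/mol, which is the value computed at ωB97M-V/def2-TZVP to the tenth.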